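Student: What happens in this step, and how high does its barrier come out when the level of theory is changed?

Tutor: Let us begin with the drawn structures. The reactant is `ON(C[CH:3]([OH:6])[CH3:9])[C:1](O)=[O:5]`. C3 carries the hydroxyl oxygen O6 and the methyl carbon C9, and H9 is one of the hydrogens on C9. On its other side C3 is joined to a methylene group that leads to a nitrogen bearing a hydroxyl group. That nitrogen also holds C1, the carbon of a carboxylic acid group, and O5 is the doubly bonded oxygen on C1.

The product is `ON(C[CH:3]=[CH2:9])[C:1](O)([OH:5])[OH:6]`. Reading from one structure to the other, the hydroxyl group leaves its carbon: C3-O6 breaks, and C1-O6 forms. The methyl group gives up a hydrogen: C9-H9 breaks, and O5-H9 forms. C1-O5 drops to a single bond, and C3-C9 rises to a double bond. C1 ends with three hydroxyl groups and the nitrogen around it, and the chain ends in a vinyl group. At the saddle point the reacting atoms form a ring of six atoms: C1, O5, H9, C9, C3 and O6.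

Two bonds break and two form in the same step. How high is the barrier for that? How does the number differ among the levels applied to this saddle point? And what separates the two ends of the path in energy?

A convention comes before any number: what follows is electronic energy at B3LYP-D3(BJ)/def2-SVP in the gas phase wherever nothing else is named, with each barrier counted from the minimum at the reactant end of the path. The other two levels are single points on the structures optimised at that level.

For the climb to the six-membered ring, the barrier in electronic energy above the minimum at the reactant end of the path in the gas phase, always with the saddle point and the minima on both sides as optimised at B3LYP-D3(BJ)/def2-SVP, comes to 80.7 kcal/mol at B3LYP-D3(BJ)/def2-SVP, 83.6 kcal/mol at M06-2X/def2-TZVP and 80.3 kcal/mol at ωB97M-V/def2-TZVP.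

Now the two ends of the path. Between reactant and product the geometry's own level yields a 32.0 kcal/mol reaction energy in electronic energy between the minima at the two ends of the path at B3LYP-D3(BJ)/def2-SVP in the gas phase. The next level returns a 26.3 kcal/mol reaction energy in electronic energy between the minima at the two ends of the path at M06-2X/def2-TZVP//B3LYP-D3(BJ)/def2-SVP in the gas phase. The remaining level has a 27.2 kcal/mol reaction energy in electronic energy between the minima at the two ends of the path at ωB97M-V/def2-TZVP//B3LYP-D3(BJ)/def2-SVP in the gas phase.

What is left is the shift of the barrier against the geometry's own level, in the same order. Going from B3LYP-D3(BJ)/def2-SVP to M06-2X/def2-TZVP//B3LYP-D3(BJ)/def2-SVP, in electronic energy in the gas phase, raises the barrier, counted from the minimum at the reactant end of the path, by 2.9 kcal/mol. Going from B3LYP-D3(BJ)/def2-SVP to ωB97M-V/def2-TZVP//B3LYP-D3(BJ)/def2-SVP, in electronic energy in the gas phase, moves the barrier, counted from the minimum at the reactant end of the path, by 0.4 kcal/mol, which counts as about the same.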